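Note to self, read the drawing before anything else: `C[Si](C)(C)[C:2]([CH:6]=[CH2:5])=[CH2:1].FC(F)[CH:8]=[O:7]>>C[Si](C)(C)[C:2]1=[CH:6][CH2:5][O:7][C@H:8](C(F)F)[CH2:1]1`. The trimethylsilyl group sits on C2, an inner carbon of the chain C1, C2, C6, C5, and C1 and C5 are the methylene ends. In the aldehyde `[O:7]=[CH:8]C(F)F`, C8 carries the difluoromethyl group and a hydrogen, and O7 is the carbonyl oxygen. C1-C8 forms and C5-O7 forms. C2-C6 rises to a double bond. C1-C2 drops to a single bond, C6-C5 drops to a single bond, and C8-O7 drops to a single bond. The product `C[Si](C)(C)C1=CCO[C@H](C(F)F)C1` is a six-membered ring with one oxygen in it.

As drawn, from left to right, this step is a hetero-Diels-Alder reaction of a diene with a heterodienophile.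

The forecaster reasoned that aldehydes should be sluggish in this role. The forecaster thought this fluorinated aldehyde should be activated and the diene only weakly donating. For the energy of the whole step, the forecaster reasoned that two pi bonds would become two sigma bonds and that one of these would be a strong carbon-oxygen bond. The step should then be clearly downhill.

Now the climb. The setting, unless another is named: electronic energy, ωB97M-V/def2-TZVP//B3LYP-D3(BJ)/def2-SVP, the gas phase, with a barrier measured from the separated molecules. Here the calculation arrives at a barrier that comes to 17.1 kcal/mol in electronic energy above the separated molecules at ωB97M-V/def2-TZVP//B3LYP-D3(BJ)/def2-SVP in the gas phase. The blind forecast of 20.0 kcal/mol for the barrier in electronic energy above the separated molecules at ωB97M-V/def2-TZVP//B3LYP-D3(BJ)/def2-SVP in the gas phase was 2.9 kcal/mol too high.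

Next question: where does the count start? The complex of the two partners offers a second zero. That second zero yields a barrier that comes to 21.1 kcal/mol in electronic energy above the complex of the two partners at ωB97M-V/def2-TZVP//B3LYP-D3(BJ)/def2-SVP in the gas phase. For the distance between the two zeros, counted from the complex of the two partners the barrier in electronic energy at B3LYP-D3(BJ)/def2-SVP in the gas phase is 6.9 kcal/mol higher than counted from the separated molecules. One caution: in a basis of this size each partner borrows the other's basis functions once the two are close, which lowers the complex and the transition state by a few kcal/mol against the separated molecules (basis-set superposition).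

Now the same structures at other levels. Side by side, on the geometries optimised at B3LYP-D3(BJ)/def2-SVP, the saddle point's and those of the minima on both sides, the barrier in electronic energy above the separated molecules in the gas phase comes to 9.9 kcal/mol at B3LYP-D3(BJ)/def2-SVP, 9.1 kcal/mol at B3LYP-D3(BJ)/6-31G(d), 8.2 kcal/mol at PBE0-D3(BJ)/def2-SVP, 16.3 kcal/mol at ωB97X-D/6-311+G(d,p) and 17.1 kcal/mol at ωB97M-V/def2-TZVP. Each one can be set against the level of the geometries. For the first comparison, from B3LYP-D3(BJ)/def2-SVP to B3LYP-D3(BJ)/6-31G(d)//B3LYP-D3(BJ)/def2-SVP the barrier, counted from the separated molecules, moves by 0.8 kcal/mol: the two values count as about the same; both barriers are in electronic energy in the gas phase. Next, from B3LYP-D3(BJ)/def2-SVP to PBE0-D3(BJ)/def2-SVP//B3LYP-D3(BJ)/def2-SVP the barrier, counted from the separated molecules, falls by 1.7 kcal/mol; both barriers are in electronic energy in the gas phase. Finally, from B3LYP-D3(BJ)/def2-SVP to ωB97X-D/6-311+G(d,p)//B3LYP-D3(BJ)/def2-SVP the barrier, counted from the separated molecules, rises by 6.4 kcal/mol; both barriers are in electronic energy in the gas phase.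

Last note, where the step leads. The path ends with a reaction energy that comes to -30.7 kcal/mol in electronic energy between the minima at the two ends of the path at ωB97M-V/def2-TZVP//B3LYP-D3(BJ)/def2-SVP in the gas phase. The geometry level has a reaction energy that comes to -28.4 kcal/mol in electronic energy between the minima at the two ends of the path at B3LYP-D3(BJ)/def2-SVP in the gas phase. The calculation adds a reaction energy that comes to -34.5 kcal/mol in electronic energy between the separate, relaxed molecules of the two sides at ωB97M-V/def2-TZVP//B3LYP-D3(BJ)/def2-SVP in the gas phase. The blind forecast of -24.0 kcal/mol for the reaction energy in electronic energy between the separate, relaxed molecules of the two sides at ωB97M-V/def2-TZVP//B3LYP-D3(BJ)/def2-SVP in the gas phase was 10.5 kcal/mol too high.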